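How far along its path does the saddle point of this step lie, and does the step go with its class?

Begin at the reactant end of the path, where every bond is still as drawn on the left: `COC(=O)[C@@:7]12[C@](C)(C=O)C[C@@H:2]([CH:6]=[N:5]1)[N:3]=[N:8]2>>COC(=O)[C:7]1=[N:5][CH:6]=[CH:2]C[C@@]1(C)C=O.[N:3]#[N:8]`. As drawn, from left to right, this step is a retro-Diels-Alder loss of dinitrogen from the bicyclic adduct of an azine and an alkene.

Look at the reactant, `COC(=O)[C@:7]12[N:5]=[CH:6][C@H:2](C[C@@]1(C)C=O)[N:3]=[N:8]2`, with no bond changed yet. C7 and C2 are its two bridgehead carbons, and three bridges of two atoms each join them. One bridge is N5 and C6, a carbon-nitrogen double bond, with N5 on C7 and C6 on C2. A second is N8 and N3, a nitrogen-nitrogen double bond, with N8 on C7 and N3 on C2. The third is a pair of carbons: a quaternary carbon on C7 and a methylene group on C2. Any two of these bridges make a six-membered ring.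

What do the reacting atoms carry? C7 bears the methyl ester group and no hydrogen. Its neighbour, the quaternary carbon, bears a methyl group and an aldehyde group. C2 bears one hydrogen and has the methylene group as its neighbour. C6 bears one hydrogen. N5, N3 and N8 bear no substituent.

Now the bonds. Two bonds break: C7-N8 and N3-C2. They differ as drawn: C7-N8 starts from the carbon with the ester group, N3-C2 from a carbon with a hydrogen. Once both are gone, the bridge of N8 and N3 has left the molecule as dinitrogen, `[N:3]#[N:8]`, and N8-N3 rises to a triple bond. No new pair of atoms becomes bonded. The bonding inside the remaining atoms shifts instead. C7-N5 rises to a double bond. C6-N5 drops to a single bond. C2-C6 rises to a double bond.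

The organic product is `COC(=O)[C:7]1=[N:5][CH:6]=[CH:2]C[C@@]1(C)C=O`. Its one ring holds C7, N5, C6, C2, the methylene group and the quaternary carbon: six atoms, one of them nitrogen. C7 keeps its ester group, now on a carbon of the carbon-nitrogen double bond, and the quaternary carbon keeps its methyl and aldehyde groups.

How far a bond has come means the share that it has made of its change in Wiberg bond order between the path's two ends; energies are electronic, at B3LYP-D3(BJ)/def2-SVP, in the gas phase, counted from the minimum at the reactant end of the path. 5.6 kcal/mol up to the saddle point, -38.5 kcal/mol from end to end of the path. The saddle point has C7-N8 at 1.87 Å (bond order 0.54) and N3-C2 at 1.73 Å (bond order 0.65). At the saddle point the two breaking bonds have come 35% of their way on the mean; its class, 376 steps computed alike, has a median of 39%, with eight of ten from 36% to 42%: this step lies at the lower edge of that span, within a point of its end. These steps split at their median reaction energy, -35.3 kcal/mol: the more downhill half has its saddle points at a median of 38%, the other half at 39%: within a point of each other: in this class the two halves do not part; this step is of the more downhill half. Its class beside two others computed alike, in the order of their median reaction energies; each gives that median and the median of how far the bonds have come at the saddle points: this step's own class, 376 steps: -35.3 kcal/mol, 39%; 72 steps of the kind a 1,3-dipolar cycloaddition of a nitrone to an imine: -11.8 kcal/mol, 44%; 46 steps of the kind a five-centre loss of nitrous acid from a nitroalkane: +17.8 kcal/mol, 61%. A next step of this step's class has 3 points to allow for around the class's median: eight of ten or more of its steps keep within that.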